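Take nothing on trust, and begin at the reactant end of the path, where the two molecules stand as drawn: `c1ccc([N-:2][N+:5]#[CH:6])cc1.CN(C)C(=O)[C:7]#[N:8]>>CN(C)C(=O)[c:7]1[n:2](-c2ccccc2)[n:5][cH:6][n:8]1`. Read the left side atom by atom. In `[CH:6]#[N+:5][N-:2]c1ccccc1`, N2 carries the phenyl ring and the formal negative charge, N5 carries the formal positive charge, and C6, bearing one hydrogen, is tied to N5 by a triple bond. In `CN(C)C(=O)[C:7]#[N:8]`, C7 is the cyano carbon: it is tied to N8 by a triple bond and to the carbonyl carbon of the dimethylamide group by a single one.

The step drawn here, read from left to right, is a 1,3-dipolar cycloaddition of a nitrile imine to a cyano group.

Two bonds form, C6-N8 and N2-C7. The right side is a ring of five atoms, N2, N5, C6, N8 and C7, with the phenyl ring still on N2 and the dimethylamide group still on C7. Both formal charges are gone from that drawing.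

Two conventions come before any figure. Unless the sentence names something else, read every energy as electronic energy at B3LYP-D3(BJ)/def2-SVP in the gas phase and every barrier as measured from the complex of the two partners. Also, the bond orders are of Wiberg's kind, in the IAO basis.

Look at C6 against N8 and at N2 against C7. How far apart do these atoms stand at a point on the climb, and what bond order does each pair have there? In the calculation, at 26% of the stretch of the path in which the bonds change, the electronic energy at B3LYP-D3(BJ)/def2-SVP in the gas phase is 9.8 kcal/mol above the complex of the two partners, with C6-N8 at 2.11 Å (bond order 0.28), N2-C7 at 2.34 Å (0.17).

How high is the top? The climb comes out as a 9.9 kcal/mol barrier in electronic energy above the complex of the two partners at B3LYP-D3(BJ)/def2-SVP in the gas phase. A second reading of the same top gives an 11.8 kcal/mol barrier in electronic energy above the complex of the two partners at ωB97M-V/def2-TZVP//B3LYP-D3(BJ)/def2-SVP in the gas phase.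

And where does that top lie on the path? 27% of the stretch of the path in which the bonds change lies before the transition state. Early or late, by the bonds? Early or late is judged here by the bond orders: on average the two forming bonds have come 18% of their way at the transition state (early under 40%, late over 60%), which makes it early; the place on the way, in per cent of the stretch, is a second measure.

Do C6-N8 and N2-C7 change together, or one after the other? Along the path N2-C7 lags behind C6-N8. Where does each reach the middle of its change? C6-N8 reaches half of its change at 47% of the stretch of the path in which the bonds change, and N2-C7 reaches half of its change at 66% of that stretch. The path has a single stage.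

Back to N2-C7 and C6-N8: what do their lengths and bond orders show on the far side of the top? On the computed path, at 96% of the stretch of the path in which the bonds change, the electronic energy at B3LYP-D3(BJ)/def2-SVP in the gas phase is 55.5 kcal/mol below the complex of the two partners, with C6-N8 at 1.38 Å (bond order 1.25), N2-C7 at 1.49 Å (1.12). The point at 96% of that stretch is not the path's end: its energy stands 14.7 kcal/mol above the minimum at the product end of the path. The calculation gives a -70.2 kcal/mol reaction energy in electronic energy between the minima at the two ends of the path at B3LYP-D3(BJ)/def2-SVP in the gas phase.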